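The bonds to be made and broken stand in `C[C:8](=O)[N:7](C)/[CH:6]=[N:2]/c1cccc(Cl)c1>>C[C:8](=O)[N:2](c1cccc(Cl)c1)/[CH:6]=[N:7]/C`: C8-N2 forms and C8-N7 breaks. The step drawn here, read from left to right, is a 1,3-shift of an acyl group between the two nitrogens of an amidine. The reactant is an amidine with one carbon between its nitrogens: C6 carries a hydrogen, a single bond to N7 and a double bond to N2. N7 has three bonds to carbon, namely to C6, to a methyl group and to C8. C8 is the carbonyl carbon of the acetyl group, and it bears a methyl group and a doubly bonded oxygen. N2 carries a phenyl ring with a chlorine at the meta position, and it has no acyl group in the reactant. In the product, the new C8-N2 bond places the acetyl group on the nitrogen that bears the aryl ring. N7-C6 rises to a double bond and C6-N2 drops to a single bond, which leaves N7 with the methyl group and C6 as its neighbours. Geometries from B3LYP-D3(BJ)/def2-SVP; on them electronic energies in the gas phase, barriers from the reactant at its lowest located minimum. At B3LYP-D3(BJ)/def2-SVP this step's barrier is 39.0 kcal/mol, at ωB97M-V/def2-TZVP 40.8 kcal/mol: a move by +1.8 kcal/mol. Its class, 86 steps computed alike, has a median of +1.4 kcal/mol for that change, with eight of ten from +0.6 kcal/mol to +2.0 kcal/mol: this step lies inside that span. The ωB97M-V/def2-TZVP barrier of a next step computed alike is estimated from its B3LYP-D3(BJ)/def2-SVP barrier by adding the class's median, and 0.8 kcal/mol is the allowance: among the steps counted the allowance covered eight of ten or more. If nothing is added, this step's barrier at B3LYP-D3(BJ)/def2-SVP is 1.8 kcal/mol off the one at ωB97M-V/def2-TZVP; after the median is added the sum, 40.4 kcal/mol, stands 0.4 kcal/mol away, within the allowance. The 86 steps counted include this step.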